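I start with what is drawn. One partner is `[CH:1]#[N+:5][O-:4]`: three heavy atoms in a row, with C1 carrying a hydrogen, N5 carrying the formal positive charge, and O4 carrying the formal negative charge. The other partner is `O=C[C:7](Cl)=[CH2:3]`. Its double bond runs from C7 to C3. C7 carries a chlorine atom and the aldehyde group. C3 is a plain methylene end with two hydrogens.

Now the product, `O=C[C@:7]1(Cl)[CH:1]=[N:5][O:4][CH2:3]1`. I trace the ring: C7, C1, N5, O4, C3, and back to C7. That is a ring of five atoms. C7 keeps its chlorine and its aldehyde group and is now a stereocentre with four different neighbours. C3 is still a methylene group, now next to oxygen.

I list the bond changes. C1-C7 forms. O4-C3 forms. C1-N5 is drawn triple in the reactant and double in the product. C7-C3 drops to a single bond. The formal charges on N5 and O4 are gone in the product.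

So the carbon end of the three-atom partner goes to the substituted carbon, and the oxygen end goes to the methylene carbon. The reacting atoms form a ring of five atoms at the transition state, and there the aldehyde's carbonyl group is s-cis to the reacting C7-C3 double bond.

My questions are these. How high is the barrier? Where on the path does the transition state lie? How far have the two new bonds come there? Do all the bonds change in one go, or in separate stages?

I need conventions before any number. On bonding: by bond order is meant the Wiberg bond order in the IAO basis, by charge the IAO charge. On energies: unless something else is named, an energy here is an electronic energy at B3LYP-D3(BJ)/def2-SVP in the gas phase, and a barrier is counted from the complex of the two partners.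

I take the question of stages at the outset, and the calculation finds that along the path the bonds change in one stage.

Now I walk the path from the reactant end. I look for the top of the energy profile, and I watch the two gaps that must close, one at C7 and one at C3. At that spot, 37% into the stretch of the path in which the bonds change, the electronic energy at B3LYP-D3(BJ)/def2-SVP in the gas phase stands at 15.8 kcal/mol above the complex of the two partners; C1-C7 is 2.22 Å long (bond order 0.29), O4-C3 is 2.15 Å long (0.31). This is the saddle point itself, for which judged by how far the bond changes have come, the transition state is early. As for the two new bonds, at the transition state, O4-C3 and C1-C7 are about equally far along.

The height of the climb is my next item. The path's own level yields a barrier in electronic energy above the complex of the two partners at B3LYP-D3(BJ)/def2-SVP in the gas phase that comes to 15.8 kcal/mol. A single-point energy on the same geometries returns a barrier in electronic energy above the complex of the two partners at ωB97M-V/def2-TZVP//B3LYP-D3(BJ)/def2-SVP in the gas phase that comes to 18.1 kcal/mol.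

I go on past the top. What do I want to see next? The ring is closing, so I look again at the same two distances and their bond orders, and at where the energy stands against the complex. I pick a point on the product side of the stretch. There, 74% into the stretch of the path in which the bonds change, the electronic energy at B3LYP-D3(BJ)/def2-SVP in the gas phase stands at 5.3 kcal/mol below the complex of the two partners; C1-C7 is 1.78 Å long (bond order 0.78), O4-C3 is 1.84 Å long (0.70).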